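One swap between the two cations: the aryl ring on the central carbon carries a methoxy group at the position opposite that carbon in the 4-methoxyphenyl member, `C=C[C+](C=C)c1ccc(OC)cc1`, and a fluorine at that same position in the 4-fluorophenyl member, `C=C[C+](C=C)c1ccc(F)cc1`. Everything else in the two structures is identical.

The step as drawn for the methoxy case is `COc1ccc([C+]([CH:1]=[CH2:3])[CH:6]=[CH2:8])cc1>>COc1ccc(C2=[CH:6][CH2:8][CH2:3][CH+:1]2)cc1`, and the fluoro case carries the same labels on the same atoms: `Fc1ccc([C+]([CH:1]=[CH2:3])[CH:6]=[CH2:8])cc1>>Fc1ccc(C2=[CH:6][CH2:8][CH2:3][CH+:1]2)cc1`. Reading it off: the central carbon carries the formal positive charge in both reactants. C1 and C6 are both bonded to it, and each carries a methylene end, C3 and C8. C3-C8 forms. C3-C1 drops to a single bond. C6-C8 drops to a single bond. The product has a five-membered ring with the aryl group on it. In the product the positive charge stands on C1, and C6 is double-bonded to the ring carbon that bears the aryl group.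

The substituent stands on none of these atoms and next to none of them. It sits further off, across the aryl ring from the central carbon. What does a group out there do to the step? How high is the barrier in each member? What happens at each transition state?

Convention for these notes: unless the sentence names something else, read every energy as electronic energy at ωB97M-V/def2-TZVP on geometries from B3LYP-D3(BJ)/def2-SVP in the gas phase and every barrier as measured from the reactant at its lowest located minimum. On the barrier, from the 4-fluorophenyl member to the 4-methoxyphenyl member the barrier in electronic energy above the reactant at its lowest located minimum at ωB97M-V/def2-TZVP//B3LYP-D3(BJ)/def2-SVP in the gas phase goes up by 3.9 kcal/mol, from 12.4 kcal/mol to 16.3 kcal/mol.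

Now each transition state. C3-C8 is the forming bond, the one to look at next. How far has it come in each member? Note for later: the bond orders are of Wiberg's kind, in the IAO basis, at B3LYP-D3(BJ)/def2-SVP. The share of its change in bond order that C3-C8 has made at the transition state of the 4-fluorophenyl member, 41%, and that at the transition state of the 4-methoxyphenyl member, 44%, are about the same. And where does each transition state stand on the path? The transition state is central in both members.

Then the far end of the step, where both products hold the ring and still differ in the substituent alone. How do the two reaction energies compare? The reaction energy in electronic energy between the reactant and the product, each at its lowest located minimum at ωB97M-V/def2-TZVP//B3LYP-D3(BJ)/def2-SVP in the gas phase for the 4-methoxyphenyl member, -7.0 kcal/mol, is higher than that for the 4-fluorophenyl member, -12.3 kcal/mol.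

Last look at the two barriers, to set beside the first pair: the barrier in electronic energy above the reactant at its lowest located minimum at B3LYP-D3(BJ)/def2-SVP in the gas phase for the 4-methoxyphenyl member, 18.9 kcal/mol, is higher than that for the 4-fluorophenyl member, 14.9 kcal/mol.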